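In `Fc1c[cH:3][cH:11][cH:6][c:8]1[O:1][CH2:7][CH:5]=[CH2:4]>>FC1=C[CH:3]=[CH:11][C@@H:6]([CH2:4][CH:5]=[CH2:7])[C:8]1=[O:1]` the fluorine sits on the ring carbon next to C8, and C8 carries the ether oxygen O1. On the other side of C8 stands C6, a ring carbon that carries one hydrogen and no other group. The oxygen holds an allyl group: C7 is the methylene on O1, C5 is the middle carbon, and C4 is the terminal methylene of the double bond. Counting along the bonds, C6, C8, O1, C7, C5 and C4 make a chain of six atoms, with C6 at one end and C4 at the other.

Now set the two drawings side by side. Substrate and product are isomers: nothing is added and nothing is lost, and the allyl group has gone from the oxygen to the ring carbon C6. This is a Claisen rearrangement of an allyl aryl ether. The new bond C6-C4 forms, and O1-C7 breaks. C8-O1 rises to a double bond, which makes C8 a ketone carbon. In the side chain, C7-C5 rises to a double bond and C5-C4 drops to a single bond, so C7 is now the terminal methylene. In the ring, C6-C8 drops to a single bond, C6-C11 drops to a single bond, and C11-C3 rises to a double bond. C6 keeps its hydrogen, so the drawn product is a ketone with two carbon-carbon double bonds in its six-membered ring, one of them C11-C3 and the other at the carbon with the fluorine. The fluorine stays where it was, next to C8.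

At the saddle point the calculation has O1, C7, C5, C4, C6 and C8 in a ring of six atoms, shaped as a boat, and C11-C3 lies outside that ring.

Each number in a solvent rests on single points at the gas-phase geometries, in electronic energy at B3LYP-D3(BJ)/def2-SVP, and is set against the gas phase; the barrier is counted from the minimum at the reactant end of the path; up to 0.5 kcal/mol counts as about the same. The calculation gives this step a barrier of 36.1 kcal/mol in the gas phase. In the conductor-like model acetonitrile lowers the barrier by 2.3 kcal/mol and toluene lowers it by 1.2 kcal/mol. In SMD acetonitrile lowers the barrier by 1.8 kcal/mol and toluene lowers it by 0.9 kcal/mol. For each solvent the two continuum models, the conductor-like one and SMD, give barriers within 0.5 kcal/mol of each other. Charges are IAO charges. The labelled atoms are, as drawn, the oxygen O1, the allyl carbons C7, C5 and C4, and the ring carbons C8, C6, C11 and C3, and the bonds that change at them are C6-C4, O1-C7, C8-O1, C7-C5, C5-C4, C6-C8, C6-C11 and C11-C3. Signs aside, the labelled atoms bear 0.24 e more charge at the transition state than at the reactant end of the path. Take 100 steps computed alike whose labelled atoms bear over 0.10 e more charge, signs aside, at the transition state: acetonitrile in the conductor-like model lowers the barrier in 64 of them, leaves it about the same in 20 and raises it in 16; this step is among the 64 with the lower barrier; in SMD acetonitrile lowers this step's barrier.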